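In the reactant `N[CH:3](/[CH:5]=[CH:9]\[NH2:6])[CH2:4]O`, C3 carries an amino group and the hydroxymethyl carbon C4, and it is also bonded to C5. C5 is joined by a double bond to C9, which carries the nitrogen N6, and H6 sits on N6. The reaction as drawn is `N[CH:3](/[CH:5]=[CH:9]\[NH2:6])[CH2:4]O>>[H]/[N:6]=[CH:9]/[CH:5]=[CH:3]\N.O[CH3:4]`. The atoms H6, N6, C9, C5, C3 and C4 form a ring of six atoms in the transition state. C4-H6 forms, N6-H6 and C4-C3 break, C9-N6 and C5-C3 rise to double bonds, and C9-C5 drops to a single bond.

The forecaster reasoned that the amino group on C3 would stabilize positive charge there as C4-C3 stretched. It reasoned that C4 would have no way to stabilize negative charge and that the departing fragment would need H6 from N6 to complete its departure. C4-C3 should therefore break ahead of the transfer of H6. From that lag the forecaster inferred a path in two recognizable stages. The barrier should reflect the cost of breaking a carbon-carbon bond and moving hydrogen in a constrained loop, and it should be relieved by the push of the amino group and the conjugation gained in the product. With carbon-carbon breaking as the main motion and a stabilized product, the transition state should be central.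

The path can now be followed from the reactant end. Barriers are counted from the minimum at the reactant end of the path; unless something else is named they are given in electronic energy, in the gas phase, at B3LYP-D3(BJ)/def2-SVP. Here the bond orders are of Wiberg's kind, in the IAO basis. The bonds to watch are C4-H6, N6-H6 and C4-C3: at 25% of the stretch of the path in which the bonds change the electronic energy at B3LYP-D3(BJ)/def2-SVP in the gas phase is 49.9 kcal/mol above the minimum at the reactant end of the path, with C4-H6 at 1.96 Å (bond order 0.04), N6-H6 at 1.03 Å (0.86), C4-C3 at 2.32 Å (0.64).

In what order do these three bonds change? Along the path C4-H6 and N6-H6 change together. As for the sequence, the blind forecast that C4-C3 would change before C4-H6 along the path holds: along the path C4-C3 changes before C4-H6. The forecast that the path would run in two stages does not hold: the path has a single stage.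

Where does the transition state lie? The transition state lies at 63% of the stretch of the path in which the bonds change. The blind forecast that the transition state would be central does not hold: judged by how far the bond changes have come, the transition state is early.

How high is the climb? The calculation gives a 72.8 kcal/mol barrier in electronic energy above the minimum at the reactant end of the path at ωB97M-V/def2-TZVP//B3LYP-D3(BJ)/def2-SVP in the gas phase, and the path itself has a 63.6 kcal/mol barrier in electronic energy above the minimum at the reactant end of the path at B3LYP-D3(BJ)/def2-SVP in the gas phase. The blind forecast of 38.0 kcal/mol for the barrier in electronic energy above the minimum at the reactant end of the path at B3LYP-D3(BJ)/def2-SVP in the gas phase came out 25.6 kcal/mol too low.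

Turning again to C4-H6, N6-H6 and C4-C3, at 63% of the stretch of the path in which the bonds change the electronic energy at B3LYP-D3(BJ)/def2-SVP in the gas phase is 63.6 kcal/mol above the minimum at the reactant end of the path, with C4-H6 at 1.63 Å (bond order 0.26), N6-H6 at 1.15 Å (0.65), C4-C3 at 2.65 Å (0.30). The point at 63% of that stretch is not the path's end: its energy stands 56.7 kcal/mol above the minimum at the product end of the path. The step as a whole comes to a 6.9 kcal/mol reaction energy in electronic energy between the minima at the two ends of the path at B3LYP-D3(BJ)/def2-SVP in the gas phase.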